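`C[C:7](CCC#N)([CH3:6])[N+:8](C)(C)[O-:9]>>C[C:7](CCC#N)=[CH2:6].C[N:8](C)[OH:9]`

`C[C:7](CC#N)([CH3:6])[N+:8](C)(C)[O-:9]>>C[C:7](CC#N)=[CH2:6].C[N:8](C)[OH:9]`

The two reactions drawn here belong to one class: read from left to right, each is a Cope elimination.

The single change between the two structures is the group on the chain methylene bonded to C7: a cyanomethyl group in the cyanomethyl member, a cyano group in the cyano member. Each reactant is a tertiary amine oxide. N8 carries a formal positive charge, two methyl groups and O9, which bears a formal negative charge. N8 is also bonded to C7, a quaternary carbon whose other substituents are C6, a second methyl group and the nitrile chain. H6 sits on C6. The labels and the bond changes are the same in both members: H6-O9 forms, H6-C6 breaks and C7-N8 breaks, and C6-C7 rises to a double bond. The chain methylene is a neighbour of C7, which places the changed group two bonds from C7, on none of the atoms that gain or lose a bond and next to none of them. Each reaction gives two products. One is an alkene with C6 as its terminal methylene, and C7 keeps its methyl group and the chain with the changed group. The other is dimethylhydroxylamine, the same molecule in both members, in which neutral N8 bears O9 and O9 bears the former H6.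

No structure is optimised anew for either level: the geometries are those of B3LYP-D3(BJ)/def2-SVP; the zero of both barriers is the reactant at its lowest located minimum; a gap is called only where it is larger than 1.0 kcal/mol; the numbers compared are electronic energies in the gas phase.

The cyanomethyl member's barrier stands at 28.4 kcal/mol and the cyano member's at 27.0 kcal/mol at M06-2X/def2-TZVP; the gap is 1.4 kcal/mol, and the lower barrier is the cyano member's.

For the cyanomethyl member the barrier at ωB97M-V/def2-TZVP is 27.6 kcal/mol, for the cyano member it is 26.7 kcal/mol; with 0.9 kcal/mol between the two, the barriers are too close to call.

The cyanomethyl member's barrier moves by -0.8 kcal/mol from M06-2X/def2-TZVP to ωB97M-V/def2-TZVP, the cyano member's by -0.3 kcal/mol; with its sign, as the cyano member's barrier less the cyanomethyl member's, the gap reads -1.4 kcal/mol and then -0.9 kcal/mol: a move of 0.5 kcal/mol.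

For the 64 pairs counted in this class, which 80 reactions make up, a gap moves by 0.3 kcal/mol in the median where a barrier moves by 0.7 kcal/mol (sizes alone), and by 0.7 kcal/mol or less in eight pairs of ten; taken over the 48 pairs whose gap is called at M06-2X/def2-TZVP: the same order at ωB97M-V/def2-TZVP in 45, the other order in none, too close to call in 3; this pair is among those counted.

With a further pair of the class in view, take the gap at M06-2X/def2-TZVP as the estimate of the gap at ωB97M-V/def2-TZVP, usually to within 0.7 kcal/mol; the barriers themselves move at least twice as far: 0.7 kcal/mol in the median against 0.3 kcal/mol; these numbers leave aside how near either level comes to the truth.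

Here the gap moves by 0.5 kcal/mol, which is within the allowance of 0.7 kcal/mol; the cyano member has the lower barrier at M06-2X/def2-TZVP; at ωB97M-V/def2-TZVP the two are too close to call.

How often such an estimate holds was counted on some computed cases of the class; for further cases it may hold less often.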